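`N#CC[N:5]=[N+:9]=[N-:2].COB(OC)[C:1]#[CH:3]`

Bonds to make: N5-C1 and N2-C3, in the reaction `N#CC[N:5]=[N+:9]=[N-:2].COB(OC)[C:1]#[CH:3]>>COB(OC)[c:1]1[n:5](CC#N)[n:9][n:2][cH:3]1`. Bonds to break outright: none. N5-N9, N9-N2 and C1-C3 all stay as bonds, and each ends up inside the new ring with a reduced order.

Reading the partners off the drawing. The azide `N#CC[N:5]=[N+:9]=[N-:2]` is a chain of three nitrogens: N5 carries the cyanomethyl group, N9 in the middle has the formal plus charge, and N2 at the end has the formal minus charge. The alkyne `[CH:3]#[C:1]B(OC)OC` has its carbon-carbon triple bond at C1-C3; C1 carries the boron with its two methoxy groups, and C3 carries the hydrogen.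

Now the product `COB(OC)[c:1]1[cH:3][n:2][n:9][n:5]1CC#N`. Walking round the ring gives C1, N5, N9, N2, C3 and back to C1. N5 and N2 are the two ends of the azide chain, C1 and C3 are the two alkyne carbons, so three atoms plus two make a five-membered ring, a triazole. N5 keeps the cyanomethyl group and C1 keeps the boron, so these two substituents end up on neighbouring ring atoms. The formal charges of the azide are gone from the drawing of the product.

The boron and its oxygens carry no labels, and neither does the cyano group, which stands one methylene away from N5. The reaction as drawn runs from the two partners to the ring in the same step, with no intermediate.

Energies are electronic, at B3LYP-D3(BJ)/def2-SVP; the barrier is counted from the complex of the two partners; each number in a solvent rests on single points at the gas-phase geometries and is set against the gas phase; 0.5 kcal/mol or less counts as about the same.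

For this step the calculation gives a barrier of 16.5 kcal/mol in the gas phase.

In the conductor-like model acetonitrile raises the barrier by 2.0 kcal/mol and toluene raises it by 1.1 kcal/mol.

N9 stands between N5 and N2 on both sides of the reaction as drawn.

In SMD acetonitrile raises the barrier by 1.3 kcal/mol and toluene lowers it by 0.1 kcal/mol: the second counts as about the same as in the gas phase.

Between the conductor-like model and SMD the barrier differs most for toluene: by 1.2 kcal/mol, SMD's being the lower.

The boron on C1 and the cyanomethyl group on N5 stay on those same atoms on both sides of the reaction.

The charges are IAO charges.

The labelled atoms are N5, N9 and N2 of the azide chain and C1 and C3 of the alkyne, and at them N5-C1 and N2-C3 form while N5-N9, N9-N2 and C1-C3 stay as bonds of reduced order.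

At the transition state the labelled atoms bear 0.27 e less charge, signs aside, than at the reactant end of the path.

Of every 100 steps computed alike whose labelled atoms bear over 0.10 e less charge, signs aside, at the transition state, acetonitrile in the conductor-like model lowers the barrier in 31, leaves it about the same in 36 and raises it in 33: this step is one of the 33 with the higher barrier; in SMD acetonitrile raises this step's barrier.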